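Before anything is claimed, look at what is drawn: `C[C:8](=[CH2:9])/[CH:1]=[CH:2]/COC/[CH:5]=[CH:4]/Cl>>C[C:8]1=[CH:1][C@H:2]2COC[C@@H:5]2[C@@H:4](Cl)[CH2:9]1`. Which groups sit on the reacting atoms? C8 carries a methyl group and C4 carries a chlorine. C2 and C5 each bear a methylene of the tether, and those two methylenes are joined through one ether oxygen. C9 is a bare methylene end, and C1 bears only a hydrogen.

What has to change? C9-C4 forms and C2-C5 forms, so two new bonds close. C8-C1 rises to a double bond, while C9-C8, C1-C2 and C4-C5 each drop to a single bond. The product as drawn has a five-membered ring holding the oxygen, fused to a six-membered carbon ring.

As drawn, from left to right, this step is an intramolecular Diels-Alder reaction.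

What should the barrier be, judged from the structures alone? The forecaster reasoned that the chlorine would activate its alkene only weakly and that the orbital match with the methyl-bearing diene would be modest. It expected a barrier above that of an alkene activated by an ester or cyano group. The forecaster thought the tether would help by holding the two pi systems near each other, but it also expected the short tether to force some departure from the ideal parallel approach. The methyl group on C8 should help a little.

And how much energy should the step release? The forecaster reasoned that exchanging pi bonds for new single bonds would be strongly favourable. It expected part of that gain to be spent on the fused framework and on the lost conjugation of the diene.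

Now the tests. The ring fusion at the saddle point studied here is trans. A convention has to be fixed next: unless something else is named, an energy here is an electronic energy at ωB97M-V/def2-TZVP on geometries from B3LYP-D3(BJ)/def2-SVP in the gas phase and a barrier is counted from the reactant at its lowest located minimum.

How high is the climb? The calculation arrives at a barrier that comes to 30.4 kcal/mol above the reactant at its lowest located minimum, in electronic energy at ωB97M-V/def2-TZVP//B3LYP-D3(BJ)/def2-SVP in the gas phase. The blind forecast of 27.0 kcal/mol for the barrier in electronic energy above the reactant at its lowest located minimum at ωB97M-V/def2-TZVP//B3LYP-D3(BJ)/def2-SVP in the gas phase came out 3.4 kcal/mol too low.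

Is that one figure the whole answer, or does it depend on the method? With the saddle point and the minima on both sides kept as optimised at B3LYP-D3(BJ)/def2-SVP, the barrier in electronic energy above the reactant at its lowest located minimum in the gas phase comes to 25.3 kcal/mol at B3LYP-D3(BJ)/def2-SVP, 28.9 kcal/mol at M06-2X/6-311+G(d,p), 28.1 kcal/mol at M06-2X/6-31G(d), 25.4 kcal/mol at PBE0-D3(BJ)/def2-TZVP and 30.4 kcal/mol at ωB97M-V/def2-TZVP.

How far does each stand from the level that supplied the geometries? One functional appears here with two basis sets. In electronic energy in the gas phase, the change from B3LYP-D3(BJ)/def2-SVP to M06-2X/6-31G(d)//B3LYP-D3(BJ)/def2-SVP raises the barrier, counted from the reactant at its lowest located minimum, by 2.8 kcal/mol. With its other basis set, in electronic energy in the gas phase, the change from B3LYP-D3(BJ)/def2-SVP to M06-2X/6-311+G(d,p)//B3LYP-D3(BJ)/def2-SVP raises the barrier, counted from the reactant at its lowest located minimum, by 3.6 kcal/mol. For the remaining level, in electronic energy in the gas phase, the change from B3LYP-D3(BJ)/def2-SVP to PBE0-D3(BJ)/def2-TZVP//B3LYP-D3(BJ)/def2-SVP moves the barrier, counted from the reactant at its lowest located minimum, by 0.1 kcal/mol: the two values count as about the same.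

Where does the step lead? The path delivers a -41.3 kcal/mol reaction energy between the minima at the two ends of the path, in electronic energy at ωB97M-V/def2-TZVP//B3LYP-D3(BJ)/def2-SVP in the gas phase. The same path also has a -38.8 kcal/mol reaction energy between the minima at the two ends of the path, in electronic energy at B3LYP-D3(BJ)/def2-SVP in the gas phase. The two species show a -39.5 kcal/mol reaction energy between the reactant and the product, each at its lowest located minimum, in electronic energy at ωB97M-V/def2-TZVP//B3LYP-D3(BJ)/def2-SVP in the gas phase. The blind forecast of -38.0 kcal/mol for the reaction energy in electronic energy between the reactant and the product, each at its lowest located minimum at ωB97M-V/def2-TZVP//B3LYP-D3(BJ)/def2-SVP in the gas phase came out 1.5 kcal/mol too high, which counts as a hit.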